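Look at the two partners as drawn, the aryl azide `Fc1ccc([N:6]=[N+:7]=[N-:8])cc1` and the alkyne `COC(=O)C[C:1]#[CH:5]`. On the azide, N6 carries the fluorophenyl ring, N7 stands in the middle of the chain, and N8 is the terminal nitrogen with nothing else on it. On the alkyne, C5 carries a hydrogen, and C1 carries a methylene group that leads on to the ester group.

What are the choices here? Each end of the alkyne must bond to one end of the azide, and that can be done in two ways. On the substituted carbon at terminal nitrogen path, N6-C5 and N8-C1 form, as drawn in `Fc1ccc([N:6]=[N+:7]=[N-:8])cc1.COC(=O)C[C:1]#[CH:5]>>COC(=O)C[c:1]1[n:8][n:7][n:6](-c2ccc(F)cc2)[cH:5]1`, and the product is `COC(=O)C[c:1]1[cH:5][n:6](-c2ccc(F)cc2)[n:7][n:8]1`. On the substituted carbon at substituted nitrogen path, N6-C1 and N8-C5 form, as drawn in `Fc1ccc([N:6]=[N+:7]=[N-:8])cc1.COC(=O)C[C:1]#[CH:5]>>COC(=O)C[c:1]1[n:6](-c2ccc(F)cc2)[n:7][n:8][cH:5]1`, and the product is `COC(=O)C[c:1]1[cH:5][n:8][n:7][n:6]1-c1ccc(F)cc1`. Both products hold a five-membered ring of two carbons and three nitrogens. In one of these rings C1 is bonded to N8; in the other C1 is bonded to N6.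

What would someone expect who sees these structures and no numbers? The forecaster reasoned that the methylene would insulate the ester group from C1. It reasoned that pairing N8 with C1 would keep the substituted carbon away from the aryl nitrogen. The weak inductive pull of the ester arm should make C1 a slightly better partner for N8 than C5 would be. The forecaster judged that both effects would be small since the ester would be out of conjugation and the aryl ring could twist away. The forecaster expected that the two barriers would lie close together, with the substituted carbon at terminal nitrogen path somewhat lower.

The setting, unless another is named: electronic energy, ωB97M-V/def2-TZVP//B3LYP-D3(BJ)/def2-SVP, the gas phase, with a barrier measured from the separated molecules. Now the order of the two paths: the blind forecast that the substituted carbon at terminal nitrogen path would have the lower barrier does not hold: the barrier in electronic energy above the separated molecules at ωB97M-V/def2-TZVP//B3LYP-D3(BJ)/def2-SVP in the gas phase on the substituted carbon at terminal nitrogen path, 19.8 kcal/mol, is higher than that on the substituted carbon at substituted nitrogen path, 17.8 kcal/mol. The blind forecast of 1.3 kcal/mol for the gap by which the substituted carbon at terminal nitrogen path would lie below the other, both barriers taken in electronic energy above the separated molecules at ωB97M-V/def2-TZVP//B3LYP-D3(BJ)/def2-SVP in the gas phase, came out 3.3 kcal/mol too large. Set the two paths side by side, and the barrier in electronic energy above the separated molecules at ωB97M-V/def2-TZVP//B3LYP-D3(BJ)/def2-SVP in the gas phase of the substituted carbon at terminal nitrogen path lies 2.0 kcal/mol above that of the substituted carbon at substituted nitrogen path. The substituted carbon at substituted nitrogen path is favoured over the substituted carbon at terminal nitrogen path, of the paths computed.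

What sets the two transition states apart? One definition comes in here: by bond order is meant the Wiberg bond order in the IAO basis, by charge the IAO charge, at B3LYP-D3(BJ)/def2-SVP. How far have the paths come at this point? The transition state is early in both paths, and the two paths are about the same in the mean share of their change in bond order that the two forming bonds have made and the charge on N8, all at the transition state. Turn your attention, then, to what differs. Start with the two forming bonds: at the transition state of the substituted carbon at terminal nitrogen path, N8-C1 and N6-C5 are about equally far along. One number puts both paths on the same footing here: the synchronicity at the transition state of the substituted carbon at substituted nitrogen path, 0.88, is smaller than that at the transition state of the substituted carbon at terminal nitrogen path, 0.99.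

What of the charge on the nitrogen that carries the ring? The charge on N6 at the transition state of the substituted carbon at terminal nitrogen path, -0.17 e, is more positive than that at the transition state of the substituted carbon at substituted nitrogen path, -0.20 e. And the alkyne carbons? Taking C1 and then C5, they carry a charge of 0.00 e on C1 at the transition state of the substituted carbon at substituted nitrogen path and a charge of -0.21 e on C5. On the other path, the same two atoms carry a charge of -0.03 e on C1 at the transition state of the substituted carbon at terminal nitrogen path and a charge of -0.18 e on C5.

And the two products, once they are relaxed? The reaction energy in electronic energy between the separate, relaxed molecules of the two sides at ωB97M-V/def2-TZVP//B3LYP-D3(BJ)/def2-SVP in the gas phase on the substituted carbon at substituted nitrogen path, -73.6 kcal/mol, is higher than that on the substituted carbon at terminal nitrogen path, -75.0 kcal/mol. Finally, the barrier in electronic energy above the separated molecules at B3LYP-D3(BJ)/def2-SVP in the gas phase on the substituted carbon at terminal nitrogen path, 14.3 kcal/mol, is higher than that on the substituted carbon at substituted nitrogen path, 10.9 kcal/mol.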